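`C[Si](C)(C)O[C:1]1=[CH:2][C:3](=[O:6])[C:5](=[O:8])[N:4]1C`

The ring carbon C5 carries a carbonyl oxygen, O8, and has the ketone carbon C3 on one side and the methylated ring nitrogen N4 on the other: `C[Si](C)(C)O[C:1]1=[CH:2][C:3](=[O:6])[C:5](=[O:8])[N:4]1C>>C[Si](C)(C)O/[C:1](=[N:4]\C)[CH:2]=[C:3]=[O:6].[C-:5]#[O+:8]`. Next to N4 stands C1, which bears the siloxy group. C2 is a ring carbon with one hydrogen between C1 and C3, and C3 carries its own carbonyl oxygen, O6. The step drawn here, read from left to right, is a loss of carbon monoxide from a pyrrole-2,3-dione to an imidoylketene.

Two bonds break, N4-C5 and C5-C3, and C5 leaves with O8 as carbon monoxide. In the open chain as drawn, N4-C1 rises to a double bond, C3-C2 rises to a double bond and C2-C1 drops to a single bond; in the carbon monoxide, C5-O8 rises to a triple bond.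

The forecaster reasoned that C5-C3 should be the weak bond since it joins two neighbouring carbonyl carbons. It thought that N4-C5 would be the stronger one since lone pair donation from nitrogen into the carbonyl on C5 would hold it. It expected C5-C3 to stretch first and to be largely broken at the transition state. N4-C5 should lengthen only modestly there and should finish breaking on the far side. The forecaster concluded that the path would run in two stages. The forecaster reasoned that the transition state should be central since the amide bond would still be partly intact. The forecaster judged that N4-C5 would resist the climb while the weak bond between the carbonyls would help it.

Now the path itself. Barriers are counted from the minimum at the reactant end of the path; unless something else is named they are given in electronic energy, in the gas phase, at B3LYP-D3(BJ)/def2-SVP. For the bonds, the bond orders are of Wiberg's kind, in the IAO basis. The two to look at are N4-C5 and C5-C3. 51% into the stretch of the path in which the bonds change, the electronic energy at B3LYP-D3(BJ)/def2-SVP in the gas phase stands at 44.3 kcal/mol above the minimum at the reactant end of the path; N4-C5 is 2.02 Å long (bond order 0.39), C5-C3 is 2.21 Å long (0.31).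

Where does the transition state lie? The transition state lies at 59% of the stretch of the path in which the bonds change. The blind forecast that the transition state would be central does not hold: the two breaking bonds have made 75% of their change in bond order at the transition state, on average: by that measure (under 40% early, over 60% late) it is late; where it lies on the way, in per cent of the stretch, is another measure.

How high is that pass? The calculation gives a barrier in electronic energy above the minimum at the reactant end of the path at ωB97M-V/def2-TZVP//B3LYP-D3(BJ)/def2-SVP in the gas phase that comes to 42.6 kcal/mol. Beside it stands a barrier in electronic energy above the minimum at the reactant end of the path at B3LYP-D3(BJ)/def2-SVP in the gas phase that comes to 44.8 kcal/mol. The blind forecast of 32.0 kcal/mol for the barrier in electronic energy above the minimum at the reactant end of the path at B3LYP-D3(BJ)/def2-SVP in the gas phase came out 12.8 kcal/mol too low.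

Do N4-C5 and C5-C3 change together or one after the other? N4-C5 is half changed at 39% of the stretch of the path in which the bonds change, and C5-C3 is half changed at 41% of that stretch. The blind forecast that C5-C3 would change before N4-C5 along the path stays open: the calculation does not settle it.

The shape of the path comes next. The forecast that the path would run in two stages does not hold: the path runs in one stage.

Back to C5 and its two bonds, N4-C5 and C5-C3. 98% into the stretch of the path in which the bonds change, the electronic energy at B3LYP-D3(BJ)/def2-SVP in the gas phase stands at 41.5 kcal/mol above the minimum at the reactant end of the path; N4-C5 is 2.50 Å long (bond order 0.12), C5-C3 is 2.83 Å long (0.03). At 98% of that stretch the path is not yet at its end: the energy there lies 4.4 kcal/mol above the minimum at the product end of the path. The step shows a 37.1 kcal/mol reaction energy in electronic energy between the minima at the two ends of the path at B3LYP-D3(BJ)/def2-SVP in the gas phase. With the geometries unchanged, a better level, ωB97M-V/def2-TZVP, gives this step a reaction energy of +28.4 kcal/mol.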